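`COC(OC)[N:2]=[C:7]=[N:1]C.C[C:4](=[O:10])[OH:3]`

Look at what is drawn on the reacting atoms, class. C7 sits between two nitrogens and is doubly bonded to both. N1 carries a methyl group, and N2 carries a dimethoxymethyl group. On the acid, C4 carries a methyl group, the doubly bonded O10, and O3 with its hydrogen H3. The step as drawn is `COC(OC)[N:2]=[C:7]=[N:1]C.C[C:4](=[O:10])[OH:3]>>COC(OC)/[N:2]=[C:7](/[NH:1]C)[O:10][C:4](C)=[O:3]`. As drawn, from left to right, this step is an addition of a carboxylic acid to a carbodiimide over a ring of six, giving the O-acylisourea.

What must change? Two bonds form, N1-H3 and C7-O10, and O3-H3 breaks. N1-C7 and O10-C4 each drop to a single bond, and C4-O3 rises to a double bond.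

What would you predict from the structures alone? One would expect O3, H3, N1, C7, O10 and C4 to form a cyclic arrangement. The forecaster reasoned that the proton shift and the closing of C7-O10 would reinforce each other. The forecaster expected the O3-H3 bond to change before N1-H3. It reasoned that C7-O10 would close in a later phase of the same descent. The path should therefore run in two stages. A transition state with a partly moved proton and a partly formed C7-O10 should sit in a central position. The forecaster judged the height of the barrier from a moderately good nucleophile and a mildly activated carbodiimide.

Now let us walk the path. In the calculation, unless something else is named, an energy here is an electronic energy at B3LYP-D3(BJ)/def2-SVP in the gas phase, and a barrier is counted from the complex of the two partners. The bond orders are of Wiberg's kind, in the IAO basis.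

Watch H3, O10 and C7: at 2% of the stretch of the path in which the bonds change the electronic energy at B3LYP-D3(BJ)/def2-SVP in the gas phase is 5.2 kcal/mol above the complex of the two partners, with N1-H3 at 1.65 Å (bond order 0.17), C7-O10 at 2.44 Å (0.04), O3-H3 at 1.01 Å (0.68).

Where does the transition state lie? The transition state lies at 38% of the stretch of the path in which the bonds change. The blind forecast that the transition state would be central holds: judged by how far the bond changes have come at the transition state, 47% on average (under 40% early, over 60% late), the transition state is central; the per cent of the stretch says where it lies on the way, which is another measure.

How high is the top of the climb? The computed climb comes out as a barrier of 17.5 kcal/mol in electronic energy above the complex of the two partners at ωB97M-V/def2-TZVP//B3LYP-D3(BJ)/def2-SVP in the gas phase. Beside it stands a barrier of 15.7 kcal/mol in electronic energy above the complex of the two partners at B3LYP-D3(BJ)/def2-SVP in the gas phase. The blind forecast of 18.0 kcal/mol for the barrier in electronic energy above the complex of the two partners at B3LYP-D3(BJ)/def2-SVP in the gas phase came out 2.3 kcal/mol too high.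

Do the bonds change together or one after the other? Along the path C7-O10 lags behind N1-H3. The blind forecast that O3-H3 would change before N1-H3 along the path does not hold: along the path O3-H3 and N1-H3 change together. As for the shape of the path, the forecast that the path would run in two stages does not hold: the path runs in one stage.

Now return to H3, O10 and C7: at 73% of the stretch of the path in which the bonds change the electronic energy at B3LYP-D3(BJ)/def2-SVP in the gas phase is 6.1 kcal/mol above the complex of the two partners, with N1-H3 at 1.03 Å (bond order 0.77), C7-O10 at 1.63 Å (0.69), O3-H3 at 1.63 Å (0.12). At 73% of that stretch the path is not yet at its end: the energy there lies 13.1 kcal/mol above the minimum at the product end of the path. The calculation gives a reaction energy in electronic energy between the minima at the two ends of the path at B3LYP-D3(BJ)/def2-SVP in the gas phase that comes to -7.0 kcal/mol.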